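`F[C:3]([CH:7]=[CH2:2])=[CH2:4].N#C/[CH:9]=[CH:5]/Cl`

What does the barrier of this ring closure do when the fluorine on C3 of the diene is exchanged for a methyl group?

Start with the drawings. The fluoro member joins `C=CC(=C)F` to `N#C/C=C/Cl`, and the methyl member joins `C=CC(=C)C` to the same partner. The labelled reaction of the fluoro member is `F[C:3]([CH:7]=[CH2:2])=[CH2:4].N#C/[CH:9]=[CH:5]/Cl>>N#C[C@@H:9]1[CH2:4][C:3](F)=[CH:7][CH2:2][C@H:5]1Cl`, and the methyl member carries the same labels. C2 and C4 are the two ends of the diene. C5 and C9 are the two carbons of the partner's double bond: C5 bears the chlorine and C9 bears the cyano group. Two bonds form, C2-C5 and C4-C9, and a six-membered ring closes. The group that varies sits on C3. No new bond forms at C3, and that atom is bonded directly to C4, one of the two ends.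

From the structures, the forecaster reasoned that the cyano group would leave the partner electron-poor, so that the rate would hang on the electron richness of the diene. A methyl group on C3 was expected to push electron density into the diene. A fluorine on C3 was expected to act in two opposite senses. Its lone pairs should donate into the diene, and its inductive pull should lower the diene's orbitals. The forecaster judged that the inductive pull would win. It also expected the fluorine to add a distortion penalty. The forecaster concluded that the methyl member would have the lower barrier. It also guessed the size of the gap.

What follows is electronic energy at ωB97M-V/def2-TZVP on geometries from B3LYP-D3(BJ)/def2-SVP in the gas phase wherever nothing else is named, with each barrier counted from the separated molecules. On the direction of the effect, the blind forecast that the methyl member would have the lower barrier holds: the barrier in electronic energy above the separated molecules at ωB97M-V/def2-TZVP//B3LYP-D3(BJ)/def2-SVP in the gas phase for the methyl member, 20.6 kcal/mol, is lower than that for the fluoro member, 22.0 kcal/mol. The blind forecast of 1.5 kcal/mol for the gap by which the methyl member would lie below the other, both barriers taken in electronic energy above the separated molecules at ωB97M-V/def2-TZVP//B3LYP-D3(BJ)/def2-SVP in the gas phase, came out 0.1 kcal/mol too large, which counts as a hit. Going from one member to the other, the barrier in electronic energy above the separated molecules at ωB97M-V/def2-TZVP//B3LYP-D3(BJ)/def2-SVP in the gas phase of the fluoro member lies 1.4 kcal/mol above that of the methyl member.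

Now look at the transition states. Both are exo, and the reacting atoms form a ring of six atoms. The group stands next to C4. The bond to ask about is therefore C4-C9, with C2-C5 beside it. In the fluoro member, C4-C9 at the transition state of the fluoro member, 2.39 Å, is longer than C2-C5, 2.13 Å. For the methyl member, C2-C5 at the transition state of the methyl member, 2.14 Å, is shorter than C4-C9, 2.38 Å.

How far have the two bonds come? Here the bond orders are of Wiberg's kind, in the IAO basis, at B3LYP-D3(BJ)/def2-SVP. The two members are about the same in the C2-C5 distance, the C4-C9 distance, the share of its change in bond order that C2-C5 has made and the share of its change in bond order that C4-C9 has made, all at the transition state. As for the position on the path, the transition state is early in both members.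

And where does the step end? For the two products, the reaction energy in electronic energy between the separate, relaxed molecules of the two sides at ωB97M-V/def2-TZVP//B3LYP-D3(BJ)/def2-SVP in the gas phase for the methyl member, -50.3 kcal/mol, is lower than that for the fluoro member, -48.7 kcal/mol. Last comes a second pair of barriers: the barrier in electronic energy above the separated molecules at B3LYP-D3(BJ)/def2-SVP in the gas phase for the methyl member, 14.1 kcal/mol, is lower than that for the fluoro member, 15.9 kcal/mol.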